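Student: When these two small molecules join through a ring of six reacting atoms, which bonds move at which point of the path, and how high is the climb?

Tutor: Let us start with what is drawn. The first partner is `N[NH:9][CH:2]=[CH2:7]`. Its nitrogen N9 carries the hydrogen H9 and an amino group, and it is bonded to C2, which is doubly bonded to the methylene end C7. The second partner is `O[N:8]=[CH2:3]`. Here N8 carries a hydroxyl group and is doubly bonded to the methylene carbon C3. The product is `N/[N:9]=[CH:2]\[CH2:7][N:8](O)[CH3:3]`. Reading reactants against product, C7-N8 forms and C3-H9 forms, while N9-H9 breaks. Around them, C2-N9 rises to a double bond, C7-C2 drops to a single bond, and C3-N8 drops to a single bond. The atoms N9, H9, C3, N8, C7 and C2 make up the ring of six at the transition state.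

What would one say from the drawings alone? The forecaster reasoned that all the changes could pass through that one cyclic arrangement, so it expected a single transition state with no intermediate. The forecaster thought that the two nitrogens of the first partner would make C7 nucleophilic and H9 easier to give up, and it expected the hydrazone product to help as well. With both partners small, it guessed a moderate barrier. The forecaster argued that C7 would reach toward N8 at the outset, so that N9-H9 should stretch only once C7-N8 was forming. With one bond partly made and another partly intact, it expected the transition state to lie in the middle of the path.

Now to the calculation, and two conventions come with it. For the energies, barriers are counted from the complex of the two partners; unless something else is named they are given in electronic energy, in the gas phase, at B3LYP-D3(BJ)/def2-SVP. For the bonds, the bond orders are of Wiberg's kind, in the IAO basis.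

Look at the top of the path, and there at where H9 stands between N9 and C3 and at the distance from C7 to N8: 24% into the stretch of the path in which the bonds change, the electronic energy at B3LYP-D3(BJ)/def2-SVP in the gas phase stands at 45.2 kcal/mol above the complex of the two partners; C3-H9 is 1.28 Å long (bond order 0.56), C7-N8 is 2.53 Å long (0.26), N9-H9 is 1.46 Å long (0.33). Where does the saddle point lie? The transition state comes at 24% of the stretch of the path in which the bonds change. Judged by the bonds, the blind forecast that the transition state would be central holds: judged by how far the bond changes have come, the transition state is central.

How high is this, then? The climb along the path amounts to a barrier in electronic energy above the complex of the two partners at B3LYP-D3(BJ)/def2-SVP in the gas phase that comes to 45.2 kcal/mol. A single-point energy on the same geometry yields a barrier in electronic energy above the complex of the two partners at ωB97M-V/def2-TZVP//B3LYP-D3(BJ)/def2-SVP in the gas phase that comes to 55.7 kcal/mol. Concerning the height, the blind forecast of 25.0 kcal/mol for the barrier in electronic energy above the complex of the two partners at B3LYP-D3(BJ)/def2-SVP in the gas phase came out 20.2 kcal/mol too low.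

Next, the sequence of the bonds. For the hydrogen's old bond, N9-H9 reaches half of its change at 20% of the stretch of the path in which the bonds change. For the bond between the two heavy atoms, C7-N8 reaches half of its change at 47% of that stretch. The blind forecast that C7-N8 would change before N9-H9 along the path does not hold: along the path N9-H9 changes before C7-N8.

What remains is the product end, where the thing to watch is the distance from C7 to N8, now that the former H9 sits on C3: 99% into the stretch of the path in which the bonds change, the electronic energy at B3LYP-D3(BJ)/def2-SVP in the gas phase stands at 9.3 kcal/mol above the complex of the two partners; C3-H9 is 1.10 Å long (bond order 0.93), C7-N8 is 1.74 Å long (0.86), N9-H9 is 2.14 Å long (0.02). As to the number of stages, the blind forecast that the path would run in one stage holds: the path runs in one stage.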